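Look at the two molecules before you think about any energy. The diene `CO[C:7]1=[CH:1][CH:3]=[CH:2]C1` is a ring of five carbons, and its methoxy group sits on C7, one end of the diene; the other end, C2, carries only hydrogen. The partner `N#C/[CH:9]=[CH:8]/Cl` has a cyano group on C9 and a chlorine on C8. Which bonds change? C7-C8 forms and C2-C9 forms, while C1-C3 rises to a double bond and C1-C7, C2-C3 and C8-C9 drop to single bonds. The reacting atoms make a ring of six at the endo transition state, and the methoxy group ends up on a bridgehead of `CO[C@]12C=C[C@H](C1)[C@@H](C#N)[C@@H]2Cl`.

How high would you put the barrier from the drawing alone? The forecaster reasoned that the methoxy group feeds electrons into the diene and that the cyano group, helped by chlorine, pulls them out of the alkene. It reasoned that this pairing should ease the addition. The forecaster judged the orientation to be the mismatched one, since it thought C2 the best donor carbon and C8 the best acceptor carbon, and it expected this to add to the barrier. For the reaction energy, the forecaster argued that trading two pi bonds for two sigma bonds should release a good deal of energy.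

Now you need a convention: energies are given in electronic energy at ωB97M-V/def2-TZVP//B3LYP-D3(BJ)/def2-SVP in the gas phase, unless something else is named, and a barrier is counted from the separated molecules. On that footing the saddle point shows a barrier of 15.8 kcal/mol in electronic energy above the separated molecules at ωB97M-V/def2-TZVP//B3LYP-D3(BJ)/def2-SVP in the gas phase. On the height of the climb: the blind forecast of 18.0 kcal/mol for the barrier in electronic energy above the separated molecules at ωB97M-V/def2-TZVP//B3LYP-D3(BJ)/def2-SVP in the gas phase came out 2.2 kcal/mol too high. The product side comes with a reaction energy in electronic energy between the separate, relaxed molecules of the two sides at ωB97M-V/def2-TZVP//B3LYP-D3(BJ)/def2-SVP in the gas phase that comes to -28.8 kcal/mol. The blind forecast of -30.0 kcal/mol for the reaction energy in electronic energy between the separate, relaxed molecules of the two sides at ωB97M-V/def2-TZVP//B3LYP-D3(BJ)/def2-SVP in the gas phase came out 1.2 kcal/mol too low, which counts as a hit.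

Is that the only barrier you can quote for this saddle point? Walk through the kinds of energy. As a start, going from electronic energy to electronic energy with zero-point energy at B3LYP-D3(BJ)/def2-SVP in the gas phase raises the barrier, counted from the separated molecules, by 1.7 kcal/mol. Next, going from electronic energy to enthalpy at B3LYP-D3(BJ)/def2-SVP in the gas phase moves the barrier, counted from the separated molecules, by 0.9 kcal/mol, which counts as about the same. Then comes the step that you will notice: going from electronic energy to free energy (harmonic, 1 atm) at B3LYP-D3(BJ)/def2-SVP in the gas phase raises the barrier, counted from the separated molecules, by 15.0 kcal/mol. The standard state of a free energy for dissolved species is a fixed concentration of one mole per litre, in place of a fixed gas pressure. With that standard state you get a barrier of 29.0 kcal/mol in free energy (harmonic, 1 M) above the separated molecules at ωB97M-V/def2-TZVP//B3LYP-D3(BJ)/def2-SVP in the gas phase. Treating the low modes after Grimme leaves you with a barrier of 29.4 kcal/mol in free energy (low modes after Grimme, 1 M) above the separated molecules at ωB97M-V/def2-TZVP//B3LYP-D3(BJ)/def2-SVP in the gas phase.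

And from where do you count? The two partners can form a complex, and from there the calculation finds a barrier of 21.3 kcal/mol in electronic energy above the complex of the two partners at ωB97M-V/def2-TZVP//B3LYP-D3(BJ)/def2-SVP in the gas phase. At the level of the geometry, counted from the complex of the two partners the barrier in electronic energy at B3LYP-D3(BJ)/def2-SVP in the gas phase is 7.8 kcal/mol higher than counted from the separated molecules. One caution: in a basis of this size each partner borrows the other's basis functions once the two are close, which lowers the complex and the transition state by a few kcal/mol against the separated molecules (basis-set superposition).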